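I start with what sits on the reacting atoms. The diene `Br/[CH:8]=[CH:5]/[CH:1]=[CH2:7]` carries a bromine on C8, one end of the four-carbon chain; the other end, C7, is a plain methylene. The alkene `CNC(=O)[CH:9]=[CH2:3]` carries the N-methyl amide group on C9, and C3 is its methylene end.

Now the bonds. C7-C9 forms. C8-C3 forms. C7 and C8 are already linked through C1 and C5, so a ring closes. C7-C1 drops to a single bond, and C5-C8 drops to a single bond. C9-C3 drops to a single bond. C1-C5 rises to a double bond. I get `CNC(=O)[C@@H]1CC=C[C@H](Br)C1`, a cyclohexene with bromine and amide on two ring carbons. At the saddle point the reacting atoms form a ring of six atoms, endo, with the diene s-cis.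

How high is the barrier? And which number do I mean when I say that? I fix a convention before anything else: energies are given in electronic energy at ωB97M-V/def2-TZVP//B3LYP-D3(BJ)/def2-SVP in the gas phase, unless something else is named, and a barrier is counted from the separated molecules.

On that footing I have a barrier in electronic energy above the separated molecules at ωB97M-V/def2-TZVP//B3LYP-D3(BJ)/def2-SVP in the gas phase that comes to 17.9 kcal/mol.

Next kind of energy. Zero-point energy is the vibrational energy that a molecule keeps even in its lowest vibrational state. With it included, the same saddle point shows a barrier in electronic energy with zero-point energy above the separated molecules at ωB97M-V/def2-TZVP//B3LYP-D3(BJ)/def2-SVP in the gas phase that comes to 19.8 kcal/mol. Then enthalpy. Here going from electronic energy to enthalpy at B3LYP-D3(BJ)/def2-SVP in the gas phase moves the barrier, counted from the separated molecules, by 1.0 kcal/mol, which counts as about the same.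

What do other levels say for the same geometries? Side by side: keeping the structures of the saddle point and of the minima on both sides as B3LYP-D3(BJ)/def2-SVP gave them, the barrier in electronic energy above the separated molecules in the gas phase is 11.5 kcal/mol at B3LYP-D3(BJ)/def2-SVP, 22.1 kcal/mol at B3LYP/6-31G(d), 17.3 kcal/mol at M06-2X/def2-TZVP and 17.9 kcal/mol at ωB97M-V/def2-TZVP. Against the geometry's own level I note two shifts. One: in electronic energy in the gas phase, the change from B3LYP-D3(BJ)/def2-SVP to B3LYP/6-31G(d)//B3LYP-D3(BJ)/def2-SVP raises the barrier, counted from the separated molecules, by 10.7 kcal/mol. The other: in electronic energy in the gas phase, the change from B3LYP-D3(BJ)/def2-SVP to M06-2X/def2-TZVP//B3LYP-D3(BJ)/def2-SVP raises the barrier, counted from the separated molecules, by 5.8 kcal/mol.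

Back to the kinds of energy, and on to free energy. How does the treatment of the low modes count? With them handled after Grimme, the step has a barrier in free energy (low modes after Grimme, 1 atm) above the separated molecules at ωB97M-V/def2-TZVP//B3LYP-D3(BJ)/def2-SVP in the gas phase that comes to 33.8 kcal/mol. How does the standard state count? Harmonic again, I find a barrier in free energy (harmonic, 1 M) above the separated molecules at ωB97M-V/def2-TZVP//B3LYP-D3(BJ)/def2-SVP in the gas phase that comes to 31.3 kcal/mol. With both changes made, the calculation gives a barrier in free energy (low modes after Grimme, 1 M) above the separated molecules at ωB97M-V/def2-TZVP//B3LYP-D3(BJ)/def2-SVP in the gas phase that comes to 32.0 kcal/mol. The plain harmonic value is left, and I write it down as a barrier in free energy (harmonic, 1 atm) above the separated molecules at ωB97M-V/def2-TZVP//B3LYP-D3(BJ)/def2-SVP in the gas phase that comes to 33.2 kcal/mol.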